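The step as drawn is `Clc1ccc([CH:3]=[N+:9]=[N-:4])cc1.C[C:6]#[C:1]CC#N>>C[C:6]1=[C:1](CC#N)[N:4]=[N:9][C@@H:3]1c1ccc(Cl)cc1`. On the left, C3 carries one hydrogen and a para-chlorophenyl ring and is bound to N9, which is bound to the terminal N4. The triple bond C6-C1 has a methyl group on C6 and a cyanomethyl group on C1. C3-C6 and N4-C1 form as new bonds, C6-C1 drops to a double bond, and C3-N9 drops to a single bond. The product holds a five-membered ring of C3, C6, C1, N4 and N9.

The step drawn here, read from left to right, is a 1,3-dipolar cycloaddition of a diazo compound to an alkyne.

From these structures alone, one would expect neither alkyne substituent to conjugate with the triple bond. The forecaster reasoned that the cyano group would pull only mildly through the methylene. It judged that the alkyne would be neither strongly electron-poor nor electron-rich. The forecaster expected conjugation with the chlorinated ring to temper the diazo carbon. It also expected some cost as the two alkyne substituents bend back. The forecaster concluded that the barrier would be that of an unactivated case. For the overall energy, the forecaster reasoned that two strong sigma bonds would replace pi bonding in a high-energy diazo compound. It expected the lost conjugation of the aryl group to count against this gain. The step should release energy on balance.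

What follows is electronic energy at ωB97M-V/def2-TZVP on geometries from B3LYP-D3(BJ)/def2-SVP in the gas phase, with each barrier counted from the separated molecules, wherever nothing else is named. The calculation finds a barrier of 16.3 kcal/mol in electronic energy above the separated molecules at ωB97M-V/def2-TZVP//B3LYP-D3(BJ)/def2-SVP in the gas phase. The blind forecast of 20.0 kcal/mol for the barrier in electronic energy above the separated molecules at ωB97M-V/def2-TZVP//B3LYP-D3(BJ)/def2-SVP in the gas phase came out 3.7 kcal/mol too high.

The same saddle point can be quoted in other kinds of energy. Zero-point energy brings a barrier of 17.3 kcal/mol in electronic energy with zero-point energy above the separated molecules at ωB97M-V/def2-TZVP//B3LYP-D3(BJ)/def2-SVP in the gas phase. Next in the series stands a barrier of 16.8 kcal/mol in enthalpy above the separated molecules at ωB97M-V/def2-TZVP//B3LYP-D3(BJ)/def2-SVP in the gas phase. The free energy of activation is the free energy of the saddle point minus that of the starting state, at a chosen temperature and standard state. In this kind of energy the step has a barrier of 30.6 kcal/mol in free energy (harmonic, 1 atm) above the separated molecules at ωB97M-V/def2-TZVP//B3LYP-D3(BJ)/def2-SVP in the gas phase. Treating the low modes differently yields a barrier of 31.4 kcal/mol in free energy (low modes after Grimme, 1 atm) above the separated molecules at ωB97M-V/def2-TZVP//B3LYP-D3(BJ)/def2-SVP in the gas phase. Moving to the other standard state brings a barrier of 28.7 kcal/mol in free energy (harmonic, 1 M) above the separated molecules at ωB97M-V/def2-TZVP//B3LYP-D3(BJ)/def2-SVP in the gas phase. With both choices made, the value is a barrier of 29.5 kcal/mol in free energy (low modes after Grimme, 1 M) above the separated molecules at ωB97M-V/def2-TZVP//B3LYP-D3(BJ)/def2-SVP in the gas phase.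

Every count so far has begun at the separated molecules. The partners also form a complex, and from that minimum the calculation reaches a barrier of 21.6 kcal/mol in electronic energy above the complex of the two partners at ωB97M-V/def2-TZVP//B3LYP-D3(BJ)/def2-SVP in the gas phase. The corresponding free-energy count ends at a barrier of 23.7 kcal/mol in free energy (low modes after Grimme, 1 M) above the complex of the two partners at ωB97M-V/def2-TZVP//B3LYP-D3(BJ)/def2-SVP in the gas phase. The gap between the two zeros can also be stated on its own. Counted from the complex of the two partners the barrier in electronic energy at B3LYP-D3(BJ)/def2-SVP in the gas phase is 7.1 kcal/mol higher than counted from the separated molecules. Keep basis-set superposition in mind: with a double-zeta basis, partners that sit close use each other's basis functions, so the complex and the saddle point both come out a few kcal/mol too low relative to the separated molecules.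

Now the far end of the step. The path has a reaction energy that comes to -49.0 kcal/mol in electronic energy between the minima at the two ends of the path at ωB97M-V/def2-TZVP//B3LYP-D3(BJ)/def2-SVP in the gas phase. The same path has a reaction energy that comes to -43.1 kcal/mol in electronic energy between the minima at the two ends of the path at B3LYP-D3(BJ)/def2-SVP in the gas phase. The two sides have a reaction energy that comes to -54.3 kcal/mol in electronic energy between the separate, relaxed molecules of the two sides at ωB97M-V/def2-TZVP//B3LYP-D3(BJ)/def2-SVP in the gas phase. The blind forecast of -42.0 kcal/mol for the reaction energy in electronic energy between the separate, relaxed molecules of the two sides at ωB97M-V/def2-TZVP//B3LYP-D3(BJ)/def2-SVP in the gas phase came out 12.3 kcal/mol too high.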